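Which bonds have to be made and broken, and between which labelled atoms, in `Cl[C:8]1=[CH:2][CH:1]=[CH:7]C1.C[CH:4]=[O:9]>>C[C@H:4]1[C@@:8]2(Cl)C[C@H:7]([CH:1]=[CH:2]2)[O:9]1`?

As drawn, from left to right, this step is a hetero-Diels-Alder reaction of a diene with a heterodienophile.

Two bonds form, C8-C4 and C7-O9, and none breaks. C4-O9 drops to a single bond, as do C8-C2 and C1-C7, and C2-C1 rises to a double bond. The diene is a chlorocyclopentadiene: a five-membered carbon ring in which a methylene carbon joins C7 to C8, and C8 carries the chlorine, while C7 carries one hydrogen. The heterodienophile is acetaldehyde, with a methyl group and a hydrogen on C4. The product is a bicyclic ether: a six-membered ring holds C8, C4, O9, C7, C1 and C2, and the methylene carbon bridges C7 and C8. In it, C8 bears the chlorine, C4, C2 and the methylene carbon, and C4 bears the methyl group, a hydrogen, C8 and O9.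

Both levels are run on one set of geometries, from B3LYP-D3(BJ)/def2-SVP; a reaction energy is the difference between the separate, relaxed molecules of the two sides; the energies are electronic, in the gas phase.

The reaction energy of this step is -2.0 kcal/mol at B3LYP/def2-SVP, -9.2 kcal/mol at B3LYP-D3(BJ)/def2-SVP, a shift of -7.2 kcal/mol.

In this class, with 648 steps counted, the median shift is -6.7 kcal/mol, with eight of ten between -8.3 kcal/mol and -5.1 kcal/mol; this step, one of those counted, lies inside that span.

For a further step in this class, the class's rule gives that step's reaction energy at B3LYP-D3(BJ)/def2-SVP as the one at B3LYP/def2-SVP less 6.7 kcal/mol, give or take 1.6 kcal/mol, as far as that span reaches from the median; the margin is on the shift between the two levels alone, not on how accurate either level is.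

Applied to this step, the rule turns -2.0 kcal/mol into -8.7 kcal/mol (less 6.7 kcal/mol); at B3LYP-D3(BJ)/def2-SVP the calculation gives -9.2 kcal/mol; the two values lie 0.5 kcal/mol apart, inside the margin.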